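At one end of the open chain in `O=C=C/C=C\C=C\c1ccccn1` stands a ketene group, and at the other end a pyridine ring. The step as drawn is `O=[C:5]=[CH:8]/[CH:1]=[CH:4]\[CH:9]=[CH:3]\c1ccccn1>>O=[C:5]1[CH:8]=[CH:1][CH:4]=[CH:9][C@@H:3]1c1ccccn1`. As drawn, from left to right, this step is a six-electron ring closure of a dienylketene to a cyclohexa-2,4-dienone.

Along the chain from the oxygen end, the carbons run C5, C8, C1, C4, C9, C3. C5 is the central ketene carbon: it carries no hydrogen and has double bonds to the oxygen and to C8. C8, C1, C4 and C9 each bear one hydrogen and no other substituent. C3, the other end of the chain, bears one hydrogen and the pyridine ring, which is joined through the ring carbon next to its nitrogen; the nitrogen thus stands two bonds from C3. The C1-C4 double bond is drawn cis, with C8 and C9 on the same side. The C9-C3 double bond is drawn trans, with C4 and the pyridine ring on opposite sides.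

The two chain ends, C5 and C3, are the atoms that join: C5-C3 forms. C5-C8, C1-C4 and C9-C3 each drop to a single bond, while C8-C1 and C4-C9 each rise to a double bond. No bond breaks, and the carbon-oxygen bond and the pyridine ring stand outside these changes. The product `O=[C:5]1[CH:8]=[CH:1][CH:4]=[CH:9][C@@H:3]1c1ccccn1` has a new six-membered carbocycle, closed by the new bond: C5 is now a ring ketone carbon, and C3 is a saturated ring carbon bearing hydrogen, the pyridine ring and C5, a stereocentre as drawn.

Gas phase, electronic energies, barriers from the reactant at its lowest located minimum; the geometries come from B3LYP-D3(BJ)/def2-SVP. +2.3 kcal/mol: by so much this step's barrier moves from B3LYP-D3(BJ)/def2-SVP, 10.9 kcal/mol, to ωB97M-V/def2-TZVP, 13.2 kcal/mol. The class's own record, 66 steps computed alike: a median move of +2.7 kcal/mol, eight of ten from +2.2 kcal/mol to +3.2 kcal/mol: this step lies inside that span. The barrier at B3LYP-D3(BJ)/def2-SVP with the class's median added came within 0.5 kcal/mol of the barrier at ωB97M-V/def2-TZVP in eight of ten or more of these steps: allow for as much on a next step of the class. For this step the sum is 13.6 kcal/mol and the barrier at ωB97M-V/def2-TZVP 13.2 kcal/mol: 0.4 kcal/mol apart, within the allowance; without the median added the miss is 2.3 kcal/mol; this step is itself among the 66 steps counted.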